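Note to self, the sulfur ring step: `COC[C:1]1=[CH:8][CH:4]=[CH:3][CH2:7][S:2]1>>COC[C:1](/[CH:8]=[CH:4]\[CH:3]=[CH2:7])=[S:2]`.

The forecaster pictured electrons moving around the ring in one concerted shift. Before going on with that reasoning, I want the structures straight. The reactant is a six-membered ring that holds one sulfur. Walking round from S2, one meets C1, C8, C4, C3 and C7, and C7 closes back onto S2. C8-C1 and C3-C4 are drawn double. C7 is the saturated ring carbon, bonded to C3 and S2, and the methoxymethyl group hangs on C1. In the open chain, S2 is doubly bonded to C1, C4-C8 is the middle double bond, and C7 is the methylene end, doubly bonded to C3. As drawn, S2-C7 breaks, S2-C1 rises to a double bond, C7-C3 rises to a double bond and C4-C8 rises to a double bond, while C3-C4 drops to a single bond and C8-C1 drops to a single bond.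

The step drawn here, read from left to right, is a six-electron ring opening of a 2H-thiopyran, in which the bond from sulfur to the saturated ring carbon breaks, to an open-chain thiocarbonyl compound with a cis middle double bond.

Back to the forecast, still before any number. The forecaster reasoned that a carbon-sulfur single bond would cost less to stretch than a carbon-oxygen one. It judged that the thiocarbonyl gained would give far less stabilization than a carbonyl. It concluded that the ring form would be comparatively favoured and that the opening would cost energy overall. The forecaster argued that one broken sigma bond and a cyclic electron shift would hold the barrier down. It also reasoned that the energy cost of the opening would push the saddle point toward the product. The forecaster expected a late transition state on those grounds. It thought the large sulfur atom would make the stretch of S2-C7 generous. From this the forecaster inferred a figure for the barrier and a figure for the S2-C7 distance at the saddle point.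

Now the calculation, with each verdict kept beside its number for my own later calibration. What sort of path is it? The search ends at a saddle point with a single imaginary frequency of 269i cm-1. The path has a single stage.

How high is the climb? The setting, unless another is named: electronic energy with zero-point energy, ωB97M-V/def2-TZVP//B3LYP-D3(BJ)/def2-SVP, the gas phase, with a barrier measured from the minimum at the reactant end of the path. The calculation gives a barrier of 30.7 kcal/mol in electronic energy with zero-point energy above the minimum at the reactant end of the path at ωB97M-V/def2-TZVP//B3LYP-D3(BJ)/def2-SVP in the gas phase. The blind forecast of 31.0 kcal/mol for the barrier in electronic energy with zero-point energy above the minimum at the reactant end of the path at ωB97M-V/def2-TZVP//B3LYP-D3(BJ)/def2-SVP in the gas phase lies 0.3 kcal/mol over the calculated value and counts as a hit. For the whole step, between the ring and the open chain, the computed figure is a reaction energy that comes to 25.1 kcal/mol in electronic energy with zero-point energy between the minima at the two ends of the path at ωB97M-V/def2-TZVP//B3LYP-D3(BJ)/def2-SVP in the gas phase.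

What does the breaking bond look like at the top? The optimised reactant has S2-C7 measuring 1.84 Å at the reactant end of the path, and the saddle point has S2-C7 measuring 2.61 Å at the transition state. The forecast of 2.45 Å for S2-C7 is 0.16 Å shorter than the calculated value.

Next come the electrons at the two ends of that bond. Charges are IAO charges and bond orders are Wiberg bond orders in the IAO basis, at B3LYP-D3(BJ)/def2-SVP. The reactant carries a charge of 0.16 e on S2 at the reactant end of the path, and the saddle point carries a charge of -0.07 e on S2 at the transition state. At the carbon end of the bond, the reactant carries a charge of -0.31 e on C7 at the reactant end of the path, and the saddle point carries a charge of -0.21 e on C7 at the transition state.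

Where do the changing bonds stand at the saddle point? Around sulfur the structure has S2-C7 with a bond order of 0.31 and S2-C1 with a bond order of 1.53. Along the ring carbons come C7-C3 with a bond order of 1.57 and C4-C8 with a bond order of 1.48. Beside them stand C3-C4 with a bond order of 1.32 and C8-C1 with a bond order of 1.32. S2-C7 has made 75% of its change in bond order. On the position of the saddle point along the path, the blind forecast that the transition state would be late holds: the saddle point is late.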